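How high is the barrier of this step at each of six levels of theory, and how far does each number lie from the one at the level that supplied the geometry?

At the saddle point of `Cl[C:8]1=[CH:9]C[CH:6]=[CH:5]1.C/[N:3]=[CH:2]/c1ccncc1>>C[N:3]1[C@H:9]2C[C@H:6]([CH:5]=[C:8]2Cl)[C@@H:2]1c1ccncc1`, the reacting atoms form a ring of six atoms, C2, N3, C9, C8, C5 and C6, and the transition state is endo. As drawn, from left to right, this step is a hetero-Diels-Alder reaction of a diene with a heterodienophile. The diene `Cl[C:8]1=[CH:9]C[CH:6]=[CH:5]1` is a five-membered carbon ring with chlorine on C8 and a methylene carbon between C9 and C6, and its double bonds are C8-C9 and C6-C5. The heterodienophile `C/[N:3]=[CH:2]/c1ccncc1` carries its double bond between C2 and N3, with a methyl group on N3 and a pyridine ring on C2. C6-C2 forms and C9-N3 forms. C2-N3 drops to a single bond, C8-C9 drops to a single bond, C6-C5 drops to a single bond, and C5-C8 rises to a double bond, which gives `CN1[C@H]2C[C@H](C=C2Cl)[C@@H]1c1ccncc1`.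

The saddle point and the minima on both sides were optimised at B3LYP-D3(BJ)/def2-SVP, and every other level here is a single point on those structures. What barrier does the geometry's own level give? What do the single points give for this saddle point? And what reaction energy belongs to each level?

Unless something else is named, an energy here is an electronic energy at B3LYP-D3(BJ)/def2-SVP in the gas phase and a barrier is counted from the separated molecules. The optimised saddle point itself stands at a barrier of 19.3 kcal/mol at B3LYP-D3(BJ)/def2-SVP in the gas phase, in electronic energy, above the separated molecules. The first single point on these structures gives a barrier of 25.0 kcal/mol at M06-2X/def2-TZVP//B3LYP-D3(BJ)/def2-SVP in the gas phase, in electronic energy, above the separated molecules. Next in line, the calculation has a barrier of 20.3 kcal/mol at PBE0-D3(BJ)/def2-TZVP//B3LYP-D3(BJ)/def2-SVP in the gas phase, in electronic energy, above the separated molecules. A further single point brings a barrier of 24.9 kcal/mol at ωB97M-V/def2-TZVP//B3LYP-D3(BJ)/def2-SVP in the gas phase, in electronic energy, above the separated molecules. The remaining two levels carry one functional name and two basis sets. The first of this pair yields a barrier of 23.0 kcal/mol at ωB97X-D/def2-SVP//B3LYP-D3(BJ)/def2-SVP in the gas phase, in electronic energy, above the separated molecules. The second of the pair yields a barrier of 27.3 kcal/mol at ωB97X-D/def2-TZVP//B3LYP-D3(BJ)/def2-SVP in the gas phase, in electronic energy, above the separated molecules.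

Now the two ends of the step, in the same order of levels. The optimised minima come to a reaction energy of -14.6 kcal/mol at B3LYP-D3(BJ)/def2-SVP in the gas phase, in electronic energy, between the separate, relaxed molecules of the two sides. Single points on those minima then yield a reaction energy of -13.7 kcal/mol at M06-2X/def2-TZVP//B3LYP-D3(BJ)/def2-SVP in the gas phase, in electronic energy, between the separate, relaxed molecules of the two sides. Next comes a reaction energy of -17.9 kcal/mol at PBE0-D3(BJ)/def2-TZVP//B3LYP-D3(BJ)/def2-SVP in the gas phase, in electronic energy, between the separate, relaxed molecules of the two sides. After that stands a reaction energy of -16.7 kcal/mol at ωB97M-V/def2-TZVP//B3LYP-D3(BJ)/def2-SVP in the gas phase, in electronic energy, between the separate, relaxed molecules of the two sides. The pair that shares a functional name begins with a reaction energy of -21.7 kcal/mol at ωB97X-D/def2-SVP//B3LYP-D3(BJ)/def2-SVP in the gas phase, in electronic energy, between the separate, relaxed molecules of the two sides. Its second member has a reaction energy of -14.7 kcal/mol at ωB97X-D/def2-TZVP//B3LYP-D3(BJ)/def2-SVP in the gas phase, in electronic energy, between the separate, relaxed molecules of the two sides.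

How far does each single point stand from the level of the geometry? Taken in the same order of levels, in electronic energy in the gas phase, the change from B3LYP-D3(BJ)/def2-SVP to M06-2X/def2-TZVP//B3LYP-D3(BJ)/def2-SVP raises the barrier, counted from the separated molecules, by 5.7 kcal/mol. Next, in electronic energy in the gas phase, the change from B3LYP-D3(BJ)/def2-SVP to ωB97M-V/def2-TZVP//B3LYP-D3(BJ)/def2-SVP raises the barrier, counted from the separated molecules, by 5.6 kcal/mol. Within the pair that shares a functional name, in electronic energy in the gas phase, the change from B3LYP-D3(BJ)/def2-SVP to ωB97X-D/def2-SVP//B3LYP-D3(BJ)/def2-SVP raises the barrier, counted from the separated molecules, by 3.7 kcal/mol. Then, in electronic energy in the gas phase, the change from B3LYP-D3(BJ)/def2-SVP to ωB97X-D/def2-TZVP//B3LYP-D3(BJ)/def2-SVP raises the barrier, counted from the separated molecules, by 8.0 kcal/mol.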